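The bonds to be made and broken can be read from the drawn step, `[CH2:3]=[S+:4][O-:9].COC(=O)[CH:1]=[CH2:2]>>COC(=O)[C@H:1]1[CH2:3][S:4][O:9][CH2:2]1`. C3-C1 forms and O9-C2 forms. C3-S4 drops to a single bond, and C1-C2 drops to a single bond. S4-O9 is drawn single on both sides, so the drawing alone says nothing about it. S4 carries a formal positive charge and O9 a formal negative charge on the left, and both are neutral on the right. C1 bears the ester group, and C2 is the methylene end of the alkene. The new ring has five atoms: C1, C3, S4, O9 and C2. The step drawn here, read from left to right, is a 1,3-dipolar cycloaddition of a sulfine (a thiocarbonyl oxide) to an alkene. The saddle point between these ends is exo, with the ester carbonyl group s-cis to the reacting C1-C2 double bond and with the reacting atoms in a ring of five.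

A sceptic now asks what "the barrier" of that saddle point is. Counted from where? In what kind of energy? Does the number stay put when the structures are held and the level is changed? Does it stay put in a continuum medium?

Those choices have to be named before any number can mean anything: unless something else is named, an energy here is an electronic energy at ωB97M-V/def2-TZVP on geometries from B3LYP-D3(BJ)/def2-SVP in the gas phase, and a barrier is counted from the separated molecules. With that convention, the saddle point carries a barrier of 18.4 kcal/mol in electronic energy above the separated molecules at ωB97M-V/def2-TZVP//B3LYP-D3(BJ)/def2-SVP in the gas phase.

What happens if only the way of evaluating the energy is changed? Keeping the structures of the saddle point and of the minima on both sides as B3LYP-D3(BJ)/def2-SVP gave them, the barrier in electronic energy above the separated molecules in the gas phase is 7.6 kcal/mol at B3LYP-D3(BJ)/def2-SVP, 12.0 kcal/mol at M06-2X/6-311+G(d,p), 14.1 kcal/mol at PBE0-D3(BJ)/def2-TZVP, 15.1 kcal/mol at ωB97X-D/6-311+G(d,p) and 18.4 kcal/mol at ωB97M-V/def2-TZVP.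

How large is each change against the level that made the geometries? That has to be asked one level at a time. Going from B3LYP-D3(BJ)/def2-SVP to M06-2X/6-311+G(d,p)//B3LYP-D3(BJ)/def2-SVP, in electronic energy in the gas phase, raises the barrier, counted from the separated molecules, by 4.4 kcal/mol. Next, going from B3LYP-D3(BJ)/def2-SVP to PBE0-D3(BJ)/def2-TZVP//B3LYP-D3(BJ)/def2-SVP, in electronic energy in the gas phase, raises the barrier, counted from the separated molecules, by 6.5 kcal/mol. Then, going from B3LYP-D3(BJ)/def2-SVP to ωB97X-D/6-311+G(d,p)//B3LYP-D3(BJ)/def2-SVP, in electronic energy in the gas phase, raises the barrier, counted from the separated molecules, by 7.5 kcal/mol.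

That leaves the last of the sceptic's questions. Going from the gas phase to a conductor-like polarizable continuum model of acetonitrile at B3LYP-D3(BJ)/def2-SVP, in electronic energy, raises the barrier, counted from the separated molecules, by 2.2 kcal/mol. A second treatment is the next thing to check. Going from the gas phase to the SMD (solvation model based on density) continuum model of acetonitrile at B3LYP-D3(BJ)/def2-SVP, in electronic energy, moves the barrier, counted from the separated molecules, by 0.7 kcal/mol, which counts as about the same. Two further treatments remain. Going from the gas phase to a conductor-like polarizable continuum model of toluene at B3LYP-D3(BJ)/def2-SVP, in electronic energy, raises the barrier, counted from the separated molecules, by 1.2 kcal/mol, and going from the gas phase to the SMD (solvation model based on density) continuum model of toluene at B3LYP-D3(BJ)/def2-SVP, in electronic energy, moves the barrier, counted from the separated molecules, by 0.2 kcal/mol, which counts as about the same.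

All of that concerns the climb. Where does the step end up once the ring is closed? The step has a -33.0 kcal/mol reaction energy in electronic energy between the minima at the two ends of the path at B3LYP-D3(BJ)/def2-SVP in the gas phase. The calculation finds a -28.6 kcal/mol reaction energy in electronic energy between the minima at the two ends of the path at ωB97M-V/def2-TZVP//B3LYP-D3(BJ)/def2-SVP in the gas phase.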